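`C[C:1](C)=[N+:2]=[N-:7].C[C:9](C)=[S:6]`

The bonds of this step change within a ring of five atoms, C1, N2, N7, C9 and S6, and the reaction as drawn is `C[C:1](C)=[N+:2]=[N-:7].C[C:9](C)=[S:6]>>C[C:1]1(C)[N:2]=[N:7][C:9](C)(C)[S:6]1`. As drawn, from left to right, this step is a 1,3-dipolar cycloaddition of a diazo compound to a thiocarbonyl group. The left side holds two molecules. In the diazo compound, C1 bears two methyl groups and is doubly bonded to N2, which carries a formal positive charge, while the terminal N7 carries a formal negative charge. In the thiocarbonyl compound, C9 is doubly bonded to S6 and also bears two methyl groups. Neither C1 nor C9 has a hydrogen atom. The right side holds one molecule with no formal charge, built on a five-membered ring of two carbon atoms, two nitrogen atoms and one sulfur atom. Two bonds are new: C1-S6 joins the diazo carbon to the sulfur, and N7-C9 joins the terminal nitrogen to the thiocarbonyl carbon. No pair of bonded atoms comes apart. C1-N2 drops to a single bond, and S6-C9 drops to a single bond. C1 and C9 each end with four single bonds. In this class two molecules become one; a single level serves throughout, B3LYP-D3(BJ)/def2-SVP in the gas phase, for geometries and harmonic frequencies too; each reaction energy is the difference between the separate, relaxed molecules of the two sides: what the product side has, less what the reactant side has; each species counts as an ideal gas at 1 atm, 298.15 K. A correction of +17.9 kcal/mol leads from this step's reaction energy of -33.9 kcal/mol in electronic energy to -16.0 kcal/mol in free energy. +15.4 kcal/mol is the entropy term by itself: two freely moving molecules have become one, which trades translation and rotation for vibration; the remaining +2.5 kcal/mol of the correction comes from zero-point energy and thermal enthalpy. Leaving the class aside and counting all 22,021 computed steps in which two molecules become one, none larger than 28 non-hydrogen atoms, the corrections have their median at +18.1 kcal/mol; +16.1 kcal/mol to +19.7 kcal/mol holds four in five; for a step whose class is not counted, that gives: electronic reaction energy plus 18.1 kcal/mol, margin 2.0 kcal/mol. That count is mostly of cycloadditions, though, and a whole class of any kind can lie outside its margin, often at about 15 kcal/mol. Narrowed to this class (71 counted steps) the median correction is +17.6 kcal/mol and four in five fall between +16.5 kcal/mol and +18.5 kcal/mol; the step told here stands inside that range. To estimate the reaction energy in free energy of a further step of this class, add 17.6 kcal/mol to its electronic reaction energy and allow 1.1 kcal/mol, that range's farthest reach from its median; what the margin covers is the correction's spread, not the error of a reaction energy. Worked on this step, the rule by the count of molecules gives -15.8 kcal/mol; computed: -16.0 kcal/mol; 0.2 kcal/mol apart, inside the count's margin of 2.0 kcal/mol. By the class's rule the estimate is -33.9 kcal/mol plus 17.6 kcal/mol, or -16.3 kcal/mol: a gap of 0.3 kcal/mol to the computed -16.0 kcal/mol, inside that rule's margin of 1.1 kcal/mol; of the two the rule by the count of molecules lands nearer.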